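Look at which groups sit on the reacting atoms in `C[N-:4][N+:1]#[C:6]c1c(F)c(F)c(F)c(F)c1F.C1C[C:8](=[O:5])C1>>C[N:4]1[N:1]=[C:6](c2c(F)c(F)c(F)c(F)c2F)[O:5][C:8]12CCC2`: N4 bears a methyl group, C6 bears a pentafluorophenyl ring, and C8 is the carbonyl carbon of cyclobutanone, joined to two methylene groups. The step drawn here, read from left to right, is a 1,3-dipolar cycloaddition of a nitrile imine to a carbonyl group.

What is each molecule, then? The left one, `C[N-:4][N+:1]#[C:6]c1c(F)c(F)c(F)c(F)c1F`, has a chain of three atoms, N4, N1 and C6, and you can read its formal charges straight off: minus on N4, plus on N1, with N1 joined to C6 by a triple bond. The right one, `[O:5]=[C:8]1CCC1`, is a ketone, with O5 doubly bonded to C8 and no other functional group.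

Which bonds have to change? Two bonds form: C6-O5 joins the aryl-bearing carbon to the oxygen, and N4-C8 joins the methylated nitrogen to the carbonyl carbon. O5-C8 drops to a single bond. C6-N1, triple on the left, is drawn double on the right.

And what do you have at the end? The product, `C[N:4]1[N:1]=[C:6](c2c(F)c(F)c(F)c(F)c2F)[O:5][C:8]12CCC2`, carries no formal charges. Its five-membered ring runs through N4, N1, C6, O5 and C8, and C8 is a spiro centre, shared between that ring and the four-membered ring. O5 now stands between two carbons, C6 and C8.

All barriers rest on electronic energies from B3LYP-D3(BJ)/def2-SVP; every barrier is taken from the separated molecules; a solvent model enters by single points alone, on the geometries optimised in the gas phase. For this step a barrier of 4.9 kcal/mol in the gas phase stands beside one of 8.3 kcal/mol in a conductor-like polarizable continuum model of acetonitrile, and the shift is +3.4 kcal/mol. Taking the 54 counted steps of the class together, the median shift of the barrier is +2.9 kcal/mol; eight of ten lie between +1.8 kcal/mol and +4.0 kcal/mol; this step is one of the counted; it lies within that span. If a further step of this class is in question, the barrier in the gas phase plus 2.9 kcal/mol serves as the estimate of the one in the conductor-like model of acetonitrile, plus or minus 1.1 kcal/mol, the farthest that the span runs from its median; the margin is as wide as the shift scatters in the class and says nothing of a model's accuracy. On the present step 4.9 kcal/mol plus 2.9 kcal/mol comes out at 7.8 kcal/mol; the calculation in the conductor-like model of acetonitrile gives 8.3 kcal/mol, and that leaves 0.5 kcal/mol, inside the margin; had nothing been added, 3.4 kcal/mol would lie between the two.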